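The five-membered ring of `CO[c:9]1[cH:4][cH:8][cH:7]o1` carries a methoxy group on C9, next to the ring oxygen, while C7 on the other side of that oxygen bears only hydrogen. In `N#C/[CH:3]=[CH:2]/C#N` each of the alkene carbons C2 and C3 bears a cyano group, and the two stand trans. Two bonds form, C9-C3 and C7-C2, and the product `CO[C@@:9]12[CH:4]=[CH:8][C@@H:7](O1)[C@@H:2](C#N)[C@@H:3]2C#N` is a bicyclic ether bridged by the former ring oxygen. C4-C8 rises to a double bond, and C3-C2 drops to a single bond. At the transition state the reacting atoms form a ring of six atoms.

The forecaster reasoned that the methoxy group pushes electron density into the ring and that the two cyano groups pull it out of the alkene. That pairing should narrow the frontier gap, so the forecaster expected an easier climb than for an unsubstituted pair. For the reaction energy, the forecaster argued that the ring gives up its stabilisation as a cyclic conjugated system and that this should limit the release. Two new sigma bonds in place of two pi bonds should still leave the step exothermic, to a moderate degree.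

A convention is needed before any value: energies are given in electronic energy at ωB97M-V/def2-TZVP//B3LYP-D3(BJ)/def2-SVP in the gas phase, unless something else is named, and a barrier is counted from the separated molecules. For the saddle point the calculation finds a barrier in electronic energy above the separated molecules at ωB97M-V/def2-TZVP//B3LYP-D3(BJ)/def2-SVP in the gas phase that comes to 12.0 kcal/mol. On the height of the climb, the blind forecast of 16.0 kcal/mol for the barrier in electronic energy above the separated molecules at ωB97M-V/def2-TZVP//B3LYP-D3(BJ)/def2-SVP in the gas phase came out 4.0 kcal/mol too high. The blind forecast of -14.0 kcal/mol for the reaction energy in electronic energy between the separate, relaxed molecules of the two sides at ωB97M-V/def2-TZVP//B3LYP-D3(BJ)/def2-SVP in the gas phase came out 4.7 kcal/mol too high.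

The same saddle point can be quoted in other kinds of energy. Taking the vibrations in at their lowest level, going from electronic energy to electronic energy with zero-point energy at B3LYP-D3(BJ)/def2-SVP in the gas phase raises the barrier, counted from the separated molecules, by 1.1 kcal/mol. One step further, going from electronic energy to enthalpy at B3LYP-D3(BJ)/def2-SVP in the gas phase moves the barrier, counted from the separated molecules, by 0.5 kcal/mol, which counts as about the same. The free energy is a different matter: going from electronic energy to free energy (harmonic, 1 atm) at B3LYP-D3(BJ)/def2-SVP in the gas phase raises the barrier, counted from the separated molecules, by 13.7 kcal/mol. The harmonic value is then a barrier in free energy (harmonic, 1 atm) above the separated molecules at ωB97M-V/def2-TZVP//B3LYP-D3(BJ)/def2-SVP in the gas phase that comes to 25.7 kcal/mol.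

In the treatment of low modes after Grimme, the entropy of each vibration is placed between that of a harmonic oscillator and that of a free rotor, closer to the rotor the softer the vibration, while zero-point energy and enthalpy stay harmonic. With it the optimised structures yield a barrier in free energy (low modes after Grimme, 1 atm) above the separated molecules at ωB97M-V/def2-TZVP//B3LYP-D3(BJ)/def2-SVP in the gas phase that comes to 26.3 kcal/mol. There remains the standard state, and with that changed as well the computed value is a barrier in free energy (low modes after Grimme, 1 M) above the separated molecules at ωB97M-V/def2-TZVP//B3LYP-D3(BJ)/def2-SVP in the gas phase that comes to 24.4 kcal/mol.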